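`C[Si](C)(C)CC[C@@:7]1([O:6]C)[N:2]=[N:3]1`

C7-N2 and C7-N3 are the two bonds that break in `C[Si](C)(C)CC[C@@:7]1([O:6]C)[N:2]=[N:3]1>>C[Si](C)(C)CC[C:7][O:6]C.[N:2]#[N:3]`, and no bond forms as drawn. The step drawn here, read from left to right, is a loss of dinitrogen from a diazirine to a carbene. The reactant is a neutral molecule with a three-membered ring of one carbon atom and two nitrogen atoms, and a double bond joins the two nitrogens. The ring carbon is C7, and the nitrogens are N2 and N3. Neither N2 nor N3 carries a substituent: each is bonded to C7 and to the other nitrogen alone, and neither bears a formal charge. Beyond the ring, C7 carries two groups and no hydrogen. One is a methoxy group, attached through O6, whose other bond goes to a methyl carbon. The other is a chain of two methylene units that ends at a silicon atom, and that silicon bears three methyl groups. C7 therefore has four neighbours: N2, N3, O6 and the nearer methylene carbon of the chain. The silicon atom stands two carbons away from C7, and the drawn bonds of the chain, of the silicon atom and of the methyl groups are the same on both sides of the arrow. O6-C7 is drawn as a single bond on both sides as well. The step turns one molecule into two neutral molecules. With C7-N2 and C7-N3 broken, N2 and N3 leave as one unit: N2-N3 rises to a triple bond, and this unit is free dinitrogen. What is new in the organic product is at C7, which now bears two substituents, O6 and the methylene carbon, and no ring remains. Both barriers count from the reactant at its lowest located minimum, at B3LYP-D3(BJ)/def2-SVP, with geometries and harmonic frequencies of that level, as an ideal gas at 298.15 K and 1 atm; in this class one molecule passes through the saddle point. Added here are the changes in zero-point energy and thermal enthalpy and the entropy term, which is minus the temperature times the change in entropy. In electronic energy 28.6 kcal/mol, in free energy 26.6 kcal/mol: this reaction's correction comes to -2.0 kcal/mol. One molecule keeps its translation and nearly all its rotation: the entropy term alone comes to -0.2 kcal/mol. Four in five of 53 counted reactions of the class show a correction from -2.8 kcal/mol to -1.3 kcal/mol, median -2.1 kcal/mol; here it lies inside that range. Among these reactions a correction of -2.1 kcal/mol brought the electronic barrier to the one in free energy, within a margin of 0.8 kcal/mol, in at least four cases in five. What the median correction gives here, 26.5 kcal/mol, misses the computed 26.6 kcal/mol by 0.1 kcal/mol: inside the margin.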